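The bonds to be made and broken stand between labelled atoms in `C[C:2](=[O:8])[C:10](C(F)F)=[C:7]=[O:5].C[C:9]#[CH:4]>>C[c:2]1[o:8][c:9](C)[cH:4][c:7](=[O:5])[c:10]1C(F)F`. The step drawn here, read from left to right, is a [4+2] cycloaddition of an alpha-oxoketene with an alkyne to a 4H-pyran-4-one. Two bonds form, O8-C9 and C7-C4, and no bond breaks outright. The alpha-oxoketene carries a methyl group and the oxygen O8 on C2, and a single bond joins C2 to C10. C10 bears a difluoromethyl group and is double-bonded to C7, the ketene carbon, whose other partner is O5. The alkyne has three carbons: C9 bears a methyl group, and C4 is the terminal carbon with one hydrogen. C2-C10 rises to a double bond. O8-C2 drops to a single bond, and C10-C7 drops to a single bond as well. C9-C4 passes from a triple bond in the alkyne to a double bond in the product. The product is a six-membered ring of C2, O8, C9, C4, C7 and C10, with O8 as its one ring oxygen and O5 as a carbonyl oxygen on C7, outside the ring. Barriers are heights above the separated molecules; a solvent model enters by single points alone, on the geometries optimised in the gas phase; barriers are told in electronic energy, at B3LYP-D3(BJ)/def2-SVP. In the gas phase this step's barrier is 11.5 kcal/mol; in a conductor-like polarizable continuum model of acetonitrile it is 13.5 kcal/mol; the shift with the change of medium is +2.0 kcal/mol. With 277 steps of this class counted, the same change of medium shifts the barrier by +2.6 kcal/mol in the median, and by +1.4 kcal/mol to +3.3 kcal/mol in eight of ten; this step, itself counted, lies within that span. When a further step of the class is taken up, the barrier in the conductor-like model of acetonitrile is estimated as the one in the gas phase plus 2.6 kcal/mol; the margin on that is 1.2 kcal/mol, the span's greatest distance from the median; no error of a continuum model is in that margin, only the spread of the shift. Worked through for this step, 11.5 kcal/mol plus 2.6 kcal/mol equals 14.1 kcal/mol; the calculation in the conductor-like model of acetonitrile gives 13.5 kcal/mol; the gap, 0.6 kcal/mol, lies inside the margin; had nothing been added, 2.0 kcal/mol would lie between the two.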